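What the forecaster could see was the drawn reaction `C[CH:7](CN)[CH2:2][NH2:9]>>[NH2+:9]=[CH-:2].C[CH2:7]CN`, the list of bonds that change, and the method to be used; what it could not see was any energy, distance or bond order. The drawing itself is plain enough. In the reactant `C[CH:7](CN)[CH2:2][NH2:9]`, C7 is bonded to C2, and C2 bears H2 and the amino nitrogen N9. On the product side there are two molecules, `[CH-:2]=[NH2+:9]` and `C[CH2:7]CN`. Between the two pictures C7-H2 forms, while C2-H2 breaks and C7-C2 breaks. The three reacting atoms C7, H2 and C2 make up a ring of three atoms at the transition state.

The forecaster reasoned that the step is the reverse of a carbene inserting into a carbon-hydrogen bond. It expected donation from the lone pair on N9 to stabilise the carbene fragment, but it thought that the extrusion would cost a great deal of energy all the same. The forecaster argued that a carbene stabilised in this manner would be sluggish in the back reaction, so that an insertion barrier of its own should come on top of the energy of reaction. The forward barrier was expected to be the two contributions combined. For a step this costly, the forecaster concluded that the transition state should be late and should look like the products. H2 was expected to be largely handed over to C7, with a C7-H2 distance only moderately beyond that of an ordinary carbon-hydrogen bond. The forecaster thought that a stabilised carbene must come close before it gains any bonding, so that the C7-C2 separation should be stretched but comparatively tight.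

The RGD1 data set gives the saddle point and the energies: electronic energies at B3LYP-D3/TZVP in the gas phase, each side as the set optimised it, each molecule on its own. Ours, on the set's geometries, are the bond orders (Wiberg, IAO basis) and the IAO charges, at B3LYP-D3(BJ)/def2-SVP. The set assigned the saddle point to this reaction with a trained classifier, and it reports no path followed from it at a DFT level.

The geometry of the three-membered arrangement comes before the energies. For the new bond to hydrogen, the optimised saddle point has a C7-H2 distance of 1.51 Å at the transition state. The forecast of 1.25 Å for C7-H2 was 0.26 Å too short. The bond that H2 gives up is put beside it: C7-H2 at the transition state, 1.51 Å, is longer than C2-H2, 1.19 Å. The carbon-carbon contact shows a C7-C2 distance of 2.41 Å at the transition state. On this separation, the forecast of 2.20 Å for C7-C2 was 0.21 Å too short.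

The bond orders describe the same picture in another currency. They include a C7-H2 bond order of 0.26 and a C2-N9 bond order of 1.39, and the bond order of C2-H2 at the transition state, 0.67, is larger than that of C7-C2, 0.47. Expressed as shares of each bond's change between reactant and products, C7-C2 stands at 51% of its change in bond order at the transition state, whereas C7-H2 stands at 28% of its change in bond order and C2-H2 stands at 29% of its change in bond order. On average the three forming and breaking bonds stand at 36% of their change in bond order. Concerning the position of the saddle point, the blind forecast that the transition state would be late does not hold: this is an early transition state.

The energies remain. The data set's values yield a reaction energy that comes to 53.8 kcal/mol. For the way back, the insertion of the carbene fragment into C7-H2, there is a reverse barrier of 19.1 kcal/mol above the separate products. In the forward direction the calculation gives a barrier of 72.9 kcal/mol above the reactant. The blind forecast of 100.0 kcal/mol for the barrier was 27.1 kcal/mol too high.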